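The six-membered ring of `CC(C)C[c:9]1[n:4][n:1][cH:3][n:11][n:5]1` carries an isobutyl group on C9 and a hydrogen on C3. Each of these two carbons has two ring nitrogens as neighbours: N4 and N5 on C9, N1 and N11 on C3. In `[CH:7]#[C:10]C` the triple bond joins C10, which bears a methyl group, to C7, which bears a hydrogen. The step is drawn as `CC(C)C[c:9]1[n:4][n:1][cH:3][n:11][n:5]1.C[C:10]#[CH:7]>>CC(C)C[C@@:9]12[N:4]=[N:1][C@@H:3]([N:11]=[N:5]1)[CH:7]=[C:10]2C`. Two bonds form, C9-C10 and C3-C7. In the adduct as drawn, C9 and C3 are linked by three bridges of two atoms each: N4-N1, N5-N11 and C10-C7, all three drawn as double bonds. C9 still bears the isobutyl group, and C10 still bears the methyl group.

As drawn, from left to right, this step is a Diels-Alder reaction of an azine with an alkyne.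

From the structures alone the forecaster reasoned that the ring should serve as an electron-deficient diene through C3 and C9. The forecaster thought that the height of the barrier should come from the frontier-orbital gap between the partners, and that the isobutyl group should add a mild penalty at C9. The forecaster reasoned that the unsubstituted carbons C3 and C7 should bond ahead of the substituted carbons C9 and C10. The forecaster expected one transition state and no intermediate, a path in a single stage. A strongly exothermic step should, the reasoning went, pass an early transition state with both forming bonds still long.

Energies are given in electronic energy at B3LYP-D3(BJ)/def2-SVP in the gas phase and a barrier is counted from the complex of the two partners, unless something else is named. Charges are IAO charges and bond orders are Wiberg bond orders in the IAO basis.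

Where on the path does the transition state lie? The transition state lies at 40% of the stretch of the path in which the bonds change. The bonds to look at there are C9-C10 and C3-C7: the point at 40% of the stretch of the path in which the bonds change has an electronic energy at B3LYP-D3(BJ)/def2-SVP in the gas phase of 21.6 kcal/mol above the complex of the two partners, with 2.37 Å for C9-C10 (bond order 0.25), 2.05 Å for C3-C7 (0.39).

Do these two bonds change together or one after the other? The blind forecast that C3-C7 would change before C9-C10 along the path has the numbers leaning in its favour: they put C3-C7 ahead, though not by enough on every measure for a firm call.

The height of the climb comes next. A second treatment of the same geometries gives a barrier that comes to 24.6 kcal/mol in electronic energy above the complex of the two partners at ωB97M-V/def2-TZVP//B3LYP-D3(BJ)/def2-SVP in the gas phase. The path itself has a barrier that comes to 21.6 kcal/mol in electronic energy above the complex of the two partners at B3LYP-D3(BJ)/def2-SVP in the gas phase. The blind forecast of 18.0 kcal/mol for the barrier in electronic energy above the complex of the two partners at B3LYP-D3(BJ)/def2-SVP in the gas phase turned out 3.6 kcal/mol too low.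

As to the position of the saddle point, the blind forecast that the transition state would be early holds: judged by how far the bond changes have come at the transition state, 31% on average (under 40% early, over 60% late), the transition state is early; the per cent of the stretch says where it lies on the way, which is another measure. The blind forecast that the path would run in one stage holds: the path runs in one stage.

Beyond the saddle point, C9-C10 and C3-C7 are again the bonds to look at: the point at 98% of the stretch of the path in which the bonds change has an electronic energy at B3LYP-D3(BJ)/def2-SVP in the gas phase of 24.8 kcal/mol below the complex of the two partners, with 1.63 Å for C9-C10 (bond order 0.92), 1.52 Å for C3-C7 (1.00). At 98% of that stretch the path is not yet at its end: the energy there lies 6.5 kcal/mol above the minimum at the product end of the path. The step has a reaction energy that comes to -31.3 kcal/mol in electronic energy between the minima at the two ends of the path at B3LYP-D3(BJ)/def2-SVP in the gas phase.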